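`Fc1c(F)c(F)c(/[CH:3]=[CH:5]\[O:7][CH2:1][C:2]#[CH:4])c(F)c1F`

Let's begin with the two bonds at stake: C3-C4 has to form and O7-C1 has to break, as you can read from the reaction as drawn, `Fc1c(F)c(F)c(/[CH:3]=[CH:5]\[O:7][CH2:1][C:2]#[CH:4])c(F)c1F>>Fc1c(F)c(F)c([C@@H:3]([CH:4]=[C:2]=[CH2:1])[CH:5]=[O:7])c(F)c1F`.

Take the left side atom by atom. C3 carries the pentafluorophenyl ring and is joined to C5 by a double bond. C5 is bonded to O7, and O7 to the methylene carbon C1. C1 is joined to C2, and C2 is joined to the terminal carbon C4 by a triple bond. Notice that C3 and C4 stand at the two ends of this chain, and that O7-C1 lies in its middle.

Now the right side. C3 still holds the ring, and C4 is now its neighbour. C3 is bonded there to four different partners: hydrogen, the ring, C4 and C5. O7 is the oxygen of an aldehyde group on C5, and C4, C2 and C1 make up an allene chain with C1 as its methylene end. The ring, with its five fluorine atoms, is drawn alike on both sides.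

You can check by counting bonds at each carbon that the drawing asks for further changes: C5-O7 rises to a double bond, C3-C5 drops to a single bond, C1-C2 rises to a double bond, and C2-C4 drops to a double bond. Count along the chain C3, C5, O7, C1, C2, C4 and you have the six atoms that form a ring at the transition state.

The step drawn here, read from left to right, is a propargyl Claisen-type [3,3]-sigmatropic rearrangement to an allene.

Two conventions now. By bond order is meant the Wiberg bond order in the IAO basis. Also, barriers are counted from the minimum at the reactant end of the path; unless something else is named they are given in electronic energy, in the gas phase, at B3LYP-D3(BJ)/def2-SVP.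

Fix your eye on C3-C4 and O7-C1. 3% into the stretch of the path in which the bonds change, the electronic energy at B3LYP-D3(BJ)/def2-SVP in the gas phase stands at 16.0 kcal/mol above the minimum at the reactant end of the path; C3-C4 is 2.66 Å long (bond order 0.04), O7-C1 is 1.49 Å long (0.86).

Where does the transition state lie? The transition state comes at 40% of the stretch of the path in which the bonds change. The two forming and breaking bonds have made 42% of their change in bond order at the transition state, on average: by that measure (under 40% early, over 60% late) it is central; where it lies on the way, in per cent of the stretch, is another measure.

How high does the climb reach? The calculation gives a 28.9 kcal/mol barrier in electronic energy above the minimum at the reactant end of the path at B3LYP-D3(BJ)/def2-SVP in the gas phase. Next to it stands a 34.8 kcal/mol barrier in electronic energy above the minimum at the reactant end of the path at ωB97M-V/def2-TZVP//B3LYP-D3(BJ)/def2-SVP in the gas phase.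

What has become of C3-C4 and O7-C1 further on? 77% into the stretch of the path in which the bonds change, the electronic energy at B3LYP-D3(BJ)/def2-SVP in the gas phase stands at 13.1 kcal/mol above the minimum at the reactant end of the path; C3-C4 is 1.82 Å long (bond order 0.75), O7-C1 is 2.25 Å long (0.09). At 77% of that stretch the path is not yet at its end: the energy there lies 32.3 kcal/mol above the minimum at the product end of the path. The step has a -19.2 kcal/mol reaction energy in electronic energy between the minima at the two ends of the path at B3LYP-D3(BJ)/def2-SVP in the gas phase.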